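`C=C/[CH:8]=[CH:9]\[CH:4]=[C:6](\C)[CH2:2]c1ccccc1`

A: On the left, C2 carries a phenyl ring and H2, and its neighbour C6 carries a methyl group. At the other end of the chain, C8 carries a vinyl group and is bonded to C9. C4 links C9 to C6. The step as drawn is `C=C/[CH:8]=[CH:9]\[CH:4]=[C:6](\C)[CH2:2]c1ccccc1>>C=C[CH2:8]/[CH:9]=[CH:4]\[C:6](C)=[CH:2]\c1ccccc1`.

B: Which bonds change between the two sides?

A: H2-C2 breaks and H2-C8 forms. C2-C6 rises to a double bond, C4-C9 rises to a double bond, C6-C4 drops to a single bond, and C9-C8 drops to a single bond. As drawn, from left to right, this step is a [1,5]-sigmatropic hydrogen shift.

B: Then the open questions. How high is the saddle point above the reactant? Does that number stay the same from one kind of energy to the next? From which starting point is it counted, and where does the step end?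

A: Take the bare electronic energy to begin with. Barriers are counted from the reactant at its lowest located minimum; unless something else is named they are given in electronic energy, in the gas phase, at ωB97M-V/def2-TZVP//B3LYP-D3(BJ)/def2-SVP. For this step, the calculation gives a 42.0 kcal/mol barrier in electronic energy above the reactant at its lowest located minimum at ωB97M-V/def2-TZVP//B3LYP-D3(BJ)/def2-SVP in the gas phase.

B: And with zero-point energy?

A: The step then has a 38.6 kcal/mol barrier in electronic energy with zero-point energy above the reactant at its lowest located minimum at ωB97M-V/def2-TZVP//B3LYP-D3(BJ)/def2-SVP in the gas phase.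

B: Enthalpy next?

A: Here the step shows a 38.0 kcal/mol barrier in enthalpy above the reactant at its lowest located minimum at ωB97M-V/def2-TZVP//B3LYP-D3(BJ)/def2-SVP in the gas phase.

B: And the next kind along?

A: With harmonic modes, the step carries a 40.5 kcal/mol barrier in free energy (harmonic, 1 atm) above the reactant at its lowest located minimum at ωB97M-V/def2-TZVP//B3LYP-D3(BJ)/def2-SVP in the gas phase. With the low modes after Grimme, the saddle point has a 39.6 kcal/mol barrier in free energy (low modes after Grimme, 1 atm) above the reactant at its lowest located minimum at ωB97M-V/def2-TZVP//B3LYP-D3(BJ)/def2-SVP in the gas phase.

B: Those are at one standard state. What does the term mean?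

A: The standard state of a free energy for dissolved species is the reference concentration to which each species is referred.

B: And at the molar standard state?

A: The harmonic treatment gives a 40.5 kcal/mol barrier in free energy (harmonic, 1 M) above the reactant at its lowest located minimum at ωB97M-V/def2-TZVP//B3LYP-D3(BJ)/def2-SVP in the gas phase. The treatment after Grimme gives a 39.6 kcal/mol barrier in free energy (low modes after Grimme, 1 M) above the reactant at its lowest located minimum at ωB97M-V/def2-TZVP//B3LYP-D3(BJ)/def2-SVP in the gas phase.

B: From where is all this counted?

A: So far from the reactant at its lowest located minimum. The minimum at the reactant end of the path is a starting point of its own, and from it the calculation finds a 36.3 kcal/mol barrier in electronic energy above the minimum at the reactant end of the path at ωB97M-V/def2-TZVP//B3LYP-D3(BJ)/def2-SVP in the gas phase.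

B: Where does the step lead?

A: The step has a reaction energy of -0.8 kcal/mol in electronic energy between the minima at the two ends of the path at ωB97M-V/def2-TZVP//B3LYP-D3(BJ)/def2-SVP in the gas phase. The path shows a reaction energy of -0.3 kcal/mol in electronic energy between the minima at the two ends of the path at B3LYP-D3(BJ)/def2-SVP in the gas phase.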